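`[H]/[N:6]=[C:4](/C(N)=O)[CH:7](N)[OH:8]`

As drawn, C4 carries a primary amide group and the double bond to the imine nitrogen N6, and the neighbouring C7 carries an amino group, one hydrogen and the hydroxyl group of O8: `[H]/[N:6]=[C:4](/C(N)=O)[CH:7](N)[OH:8]>>NC(=O)[C:4]1([OH:8])[NH:6][CH:7]1N`. The class of this step gathers steps that start from one molecule, drawn from a public data set and recomputed alike, in each of which, as here, a carbon-nitrogen bond forms, a carbon-oxygen bond forms, a carbon-oxygen bond breaks and a carbon-nitrogen double bond becomes a single bond. Of a structure only the changing bonds, and which of them have an atom in common, decide on membership; 9 non-hydrogen atoms is the largest member's size. The reactant is an open chain of three carbons, running from the amide carbon through C4 to C7, with N6 as a terminal imine nitrogen that bears one hydrogen. N6 stands on C4 and O8 stands on C7, and C4 and C7 are neighbours, so each of these two atoms reaches across to the other carbon. The new bonds are C7-N6 and C4-O8; C7-O8 breaks and C4-N6 drops to a single bond. At the saddle point the reacting atoms C4, N6, C7 and O8 form a ring of four atoms. The product is an aziridine, with a three-membered ring of two carbons and one nitrogen. In it C4 bears the hydroxyl group of O8 and the amide group, C7 bears the amino group and one hydrogen, and N6 is a ring nitrogen with its hydrogen. The geometries come from B3LYP-D3(BJ)/def2-SVP; the barriers, electronic energies in the gas phase, count from the minimum at the reactant end of the path. Between M06-2X/def2-TZVP and ωB97M-V/def2-TZVP this step's barrier moves by -2.5 kcal/mol: from 53.9 kcal/mol to 51.4 kcal/mol. That move has a median of -2.6 kcal/mol in its class (74 steps computed alike) and runs from -3.7 kcal/mol to -1.8 kcal/mol in eight of ten: this step lies inside that span. Take the barrier at M06-2X/def2-TZVP of a next step computed alike and add the median of its class; the barrier at ωB97M-V/def2-TZVP should lie within 1.1 kcal/mol of that: it held in eight of ten or more of these steps. If nothing is added, this step's barrier at M06-2X/def2-TZVP is 2.5 kcal/mol off the one at ωB97M-V/def2-TZVP; once the median is added the distance is 0.1 kcal/mol (the sum: 51.3 kcal/mol): within the allowance. This step is one of the 74 steps counted.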